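On seeing `COC(=O)[C:9]1=[C:7](OC(F)(F)F)[O:4][C:10](=[O:6])[C:5]1=[O:8]>>COC(=O)[C:9]([C:7](OC(F)(F)F)=[O:4])=[C:5]=[O:8].[C-:10]#[O+:6]`, the forecaster reasoned that the two bonds at C10 were unequal.

As drawn, from left to right, this step is a loss of carbon monoxide from a furan-2,3-dione to an alpha-oxoketene.

The ring as drawn has five atoms: O4, C7, C9, C5 and C10. C10 carries O6 and stands between O4 and C5. C7 carries the trifluoromethoxy group, C9 carries the methyl ester group, and C5 carries the ketone oxygen O8. Both O4-C10 and C10-C5 break, and C10 leaves with O6 as carbon monoxide. The atoms O4, C7, C9 and C5 stay in one open chain, with O8 at its ketene end. As drawn, O4-C7 rises to a double bond, C5-C9 rises to a double bond, C10-O6 rises to a triple bond and C9-C7 drops to a single bond.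

The forecaster thought of C10-C5 as the weak link, a bond joining two carbonyl carbons. It reasoned that this bond should stretch far at the transition state. The forecaster pictured O4-C10 differently. It argued that the lone pair on O4 would keep hold of that bond until the ring had largely opened. That bond should then only loosen toward a long single bond. On the energy, the forecaster reasoned that loss of carbon monoxide should pull the step forward, and that breaking two ring bonds should still demand energy. It thought the ester group and the trifluoromethoxy group should favor the step as well. The forecaster expected a transition state central in its overall reorganization of bonds.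

Take O4-C10 now. The calculation has O4-C10 measuring 1.43 Å at the reactant end of the path, then O4-C10 measuring 2.10 Å at the transition state. The forecast of 1.72 Å for O4-C10 came out 0.38 Å too short.

The other breaking bond is C10-C5. The optimised structures give C10-C5 measuring 1.56 Å at the reactant end of the path, then C10-C5 measuring 1.99 Å at the transition state. The forecast of 2.05 Å for C10-C5 came out 0.06 Å too long, which counts as a hit.

How high is the climb to that saddle point? The level is ωB97M-V/def2-TZVP//B3LYP-D3(BJ)/def2-SVP in the gas phase and the energies are given in electronic energy, unless something else is named; a barrier is counted from the reactant at its lowest located minimum. Keeping the structures of the saddle point and of the minima on both sides as B3LYP-D3(BJ)/def2-SVP gave them, the barrier in electronic energy above the reactant at its lowest located minimum in the gas phase is 17.0 kcal/mol at B3LYP-D3(BJ)/def2-SVP, 16.0 kcal/mol at B3LYP-D3(BJ)/6-31G(d), 16.7 kcal/mol at M06-2X/def2-TZVP, 18.7 kcal/mol at ωB97X-D/def2-TZVP and 16.3 kcal/mol at ωB97M-V/def2-TZVP. The blind forecast of 33.0 kcal/mol for the barrier in electronic energy above the reactant at its lowest located minimum at ωB97M-V/def2-TZVP//B3LYP-D3(BJ)/def2-SVP in the gas phase came out 16.7 kcal/mol too high.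

How far has each bond come at the saddle point? The charges are IAO charges and the bond orders are of Wiberg's kind, in the IAO basis, at B3LYP-D3(BJ)/def2-SVP. The departing carbon has C10 with a charge of 0.47 e at the reactant end of the path, beside C10 with a charge of 0.32 e at the transition state. Its neighbour in the ring has C5 with a charge of 0.30 e at the reactant end of the path, beside C5 with a charge of 0.43 e at the transition state. The two ring bonds that break stand at an O4-C10 bond order of 0.21 and a C10-C5 bond order of 0.43. The chain that remains has an O4-C7 bond order of 1.61, a C5-C9 bond order of 1.35 and a C9-C7 bond order of 1.14. The two carbonyl ends have a C10-O6 bond order of 2.42 and a C5-O8 bond order of 1.97. O4-C10 has covered 77% of the way to its product bond order, and C10-C5 has covered 51% of the way to its product bond order. On average the two breaking bonds stand at 64% of their change in bond order. As for the sequence, along the path O4-C10 changes before C10-C5. The forecaster's guess that O4-C10 would lag behind C10-C5 does not hold. For the course of the whole step, along the path the bonds change in one stage, with a synchronicity of 0.80 at the transition state. The blind forecast that the transition state would be central does not hold: the saddle point is late.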